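`N=[C:5]=[CH2:7].OC[CH2:6][NH2:3]`

Four bonds to hydrogen are at stake, C5-H6 and C7-H3 to make, C6-H6 and N3-H3 to break, in this reaction: `N=[C:5]=[CH2:7].OC[CH2:6][NH2:3]>>[H]/N=[CH:5]/[CH3:7].[H]/[N:3]=[CH:6]/CO`. The bonds that change in this step: two carbon-hydrogen bonds form, a carbon-hydrogen bond breaks, a hydrogen-nitrogen bond breaks, a carbon-nitrogen single bond becomes a double bond and a carbon-carbon double bond becomes a single bond; the members of its class, steps that start from two molecules, drawn from a public data set and recomputed here, share this pattern. In the steps of one class the same bonds change and the same ones share an atom; the members have at most 10 non-hydrogen atoms.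

One partner is a ketenimine. Its C5 is the middle atom of a short cumulated chain, with a double bond to the methylene end C7 and a double bond to a nitrogen that carries one hydrogen, and C5 itself bears no hydrogen. The other partner is ethanolamine. Its N3 is a primary amine nitrogen with two hydrogens, H3 being one of them. Its C6 is the carbon next to N3, and it bears H6, one further hydrogen and a hydroxymethyl group.

In the one step, H6 is handed from C6 to C5 and H3 is handed from N3 to C7. At the saddle point the reacting atoms C5, H6, C6, N3, H3 and C7 form a ring of six atoms. C7-C5 drops to a single bond, and C6-N3 rises to a double bond. The products are two imines: in `[H]/N=[CH:5]/[CH3:7]`, C5 now bears the former H6 and C7 is a methyl carbon; in `[H]/[N:3]=[CH:6]/CO`, N3 and C6 now bear one hydrogen each, on either end of the new double bond.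

Measured from the separated molecules, the two barriers share one level, B3LYP-D3(BJ)/def2-SVP, which also gave geometries and harmonic frequencies; each gas counts as ideal, 1 atm, 298.15 K; in this class two molecules meet at the saddle point. Three terms lead from the electronic barrier to the free energy of activation: zero-point energy, thermal enthalpy, and minus the temperature times the entropy, each as a change. This step's barrier goes from 40.1 kcal/mol in electronic energy to 47.6 kcal/mol in free energy: by +7.5 kcal/mol. At the saddle point the two partners travel and tumble as one body; the free motion that is lost shows in the entropy term, +11.7 kcal/mol by itself. 51 of this class's steps give a median correction of +8.4 kcal/mol; their middle four fifths span +7.5 kcal/mol to +9.2 kcal/mol; the step told here lies at the lower end of that range. For a further step of the class: its electronic barrier plus 8.4 kcal/mol, margin 0.9 kcal/mol: enough in at least four of five counted steps. This step's own sum, 48.5 kcal/mol, misses the computed 47.6 kcal/mol by 0.9 kcal/mol: inside the margin. B3LYP-D3(BJ)/def2-SVP puts this step's electronic barrier too low: on the same geometries ωB97M-V/def2-TZVP gives 50.8 kcal/mol.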